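In `CC(=O)[N-:2]/[N+:1](C)=[N:7]/C.C/[CH:5]=[CH:8]/CC#N>>CC(=O)[N:2]1[N:1](C)[N:7](C)[C@H:5](C)[C@H:8]1CC#N`, N7-C5 and N2-C8 are the two bonds to be made. Nothing is severed outright: N7-N1 drops to a single bond, and C5-C8 drops to a single bond. As drawn, from left to right, this step is a 1,3-dipolar cycloaddition of an azimine to an alkene. On the left stand two molecules. The azimine `C/[N:7]=[N+:1](\C)[N-:2]C(C)=O` is an open chain of three nitrogen atoms, N2, N1 and N7. N2 carries the acetyl group and the formal negative charge; N1 carries a methyl group and the formal positive charge; N7 carries a methyl group. The alkene `C/[CH:5]=[CH:8]/CC#N` has a methyl group on C5 and a cyanomethyl group on C8, drawn trans across the double bond. On the right stands one molecule, `CC(=O)[N:2]1[C@H:8](CC#N)[C@@H:5](C)[N:7](C)[N:1]1C`, and it carries no formal charge. Its five-membered ring runs N2, N1, N7, C5, C8 and back to N2. The new bond N7-C5 joins the methyl-bearing end of the azimine to the methyl-bearing carbon of the alkene, and the new bond N2-C8 joins the acetyl-bearing end to the carbon with the cyanomethyl group. C5 and C8 each hold one hydrogen and are stereocentres in the drawn product. In this class two molecules become one; a reaction energy here is the product side's energy less the reactant side's, taken between the separate, relaxed molecules of the two sides; everything here is at B3LYP-D3(BJ)/def2-SVP in the gas phase, the geometries and harmonic frequencies too; free energies are for ideal gases at 298.15 K, each species at 1 atm. A correction of +19.5 kcal/mol leads from this step's reaction energy of -48.5 kcal/mol in electronic energy to -29.0 kcal/mol in free energy. By itself the entropy term is +16.0 kcal/mol: of two molecules' translation and rotation only one molecule's is left in the product; beside the entropy term stands +3.5 kcal/mol of zero-point energy and thermal enthalpy. Over all 22,021 computed steps in which two molecules become one, whatever their class, none larger than 28 non-hydrogen atoms, the median correction is +18.1 kcal/mol, four in five from +16.1 kcal/mol to +19.7 kcal/mol; for a similar step of a class not counted here: add 18.1 kcal/mol to its electronic reaction energy; margin 2.0 kcal/mol. That count is mostly of cycloadditions, though, and a whole class of any kind can lie outside its margin, often at about 15 kcal/mol. For the 232 steps counted in this class alone the correction has a median of +19.0 kcal/mol and spans +17.4 kcal/mol to +19.8 kcal/mol in four cases of five; this step's own correction lies inside that range. The class's rule gives a further step's reaction energy in free energy as its electronic reaction energy plus 19.0 kcal/mol, give or take 1.6 kcal/mol, as far as that range reaches from the median; both margins are on the correction between the two kinds of energy, neither on the level's own error. Here the rule by the count of molecules yields -30.4 kcal/mol and the calculation -29.0 kcal/mol: a gap of 1.4 kcal/mol, inside that rule's margin of 2.0 kcal/mol. By the class's median, -48.5 kcal/mol plus 19.0 kcal/mol, the estimate for this step is -29.5 kcal/mol: a gap of 0.5 kcal/mol to the computed -29.0 kcal/mol, inside the class's margin of 1.6 kcal/mol; on this step the class's rule is the closer of the two.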